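You have two small molecules here, and the groups on their reacting atoms can be read straight off the drawing: `[O:7]=[CH2:5].[H]/N=[CH:1]/[C:4](C)(O)[OH:3]>>C[C:4](O)=[O:3].[H]/N=[CH:1]/[CH2:5][OH:7]`.

A carbon-carbon bond forms, a hydrogen-oxygen bond forms, a carbon-carbon bond breaks, a hydrogen-oxygen bond breaks, a carbon-oxygen single bond becomes a double bond and a carbon-oxygen double bond becomes a single bond: this step and the other members of its class, steps that start from two molecules, taken from a public data set and computed anew, share this pattern of bonds. The sorting looks at the changing bonds and at which of them share an atom, at nothing beyond in the molecules; the members hold up to 10 non-hydrogen atoms.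

What is each molecule? One is formaldehyde: C5 carries two hydrogens and a double bond to O7. The other is a geminal diol. Its C4 bears a methyl group and two hydroxyl groups, one of them O3 with H3 on it, and its fourth bond goes to C1. And what is C1? It is an imine carbon, with one hydrogen and a double bond to a nitrogen that carries a hydrogen of its own.

Now, which bonds change, and between which atoms? C1-C4 breaks and C5-C1 forms. H3-O3 breaks and O7-H3 forms. C4-O3 rises to a double bond, and C5-O7 drops to a single bond. At the saddle point, C1, C4, O3, H3, O7 and C5 make up a ring of six atoms.

What do you get? One product is acetic acid, in which C4 has its new double bond to O3. The other is an imine in which C1 now bears C5, and C5 bears a hydroxyl group made of O7 and the former H3.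

Both barriers are electronic energies in the gas phase, counted from the separated molecules, on geometries from B3LYP-D3(BJ)/def2-SVP. The barrier of this step: 42.3 kcal/mol at B3LYP/def2-SVP; 37.3 kcal/mol at B3LYP-D3(BJ)/def2-SVP; the move, -5.0 kcal/mol. Eight of ten of the 119 steps of its class computed alike show a move between -8.1 kcal/mol and -5.0 kcal/mol, with a median of -6.4 kcal/mol: this step lies at the upper edge of that span. The rule to carry over to a next step of this class computed alike: barrier at B3LYP/def2-SVP plus the class's median gives the barrier at B3LYP-D3(BJ)/def2-SVP, within 1.7 kcal/mol for eight of ten or more of the steps counted. 5.0 kcal/mol is this step's miss with nothing added, 1.4 kcal/mol its miss with the median added (42.3 kcal/mol gives 35.9 kcal/mol, against 37.3 kcal/mol at B3LYP-D3(BJ)/def2-SVP); the second is within the allowance. This step belongs to the 119 steps counted.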